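The forecaster had the drawn structures, the bonds that change, and the method and medium. It had no geometry, no energy and no bond order from any calculation. What the drawings show is this. One reactant is the small imine `[H]/N=[CH:9]\C`, in which C9 carries a methyl group, the imine nitrogen and H9. The other reactant is the cumulene `N=[C:1]=[N:4]C=O`, in which C1 sits between two nitrogens and N4 bears a formyl group. The product is the single molecule `[H]/N=[C:1]([NH:4]C=O)/[C:9](C)=N/[H]`. Comparing the two sides, C1-C9 forms, N4-H9 forms and C9-H9 breaks. The reacting atoms C9, H9, N4 and C1 make a ring of four atoms at the transition state.

From this picture the forecaster reasoned toward a barrier. It reasoned that adding a carbon-hydrogen bond over a double bond through so small a ring should suffer from poor orbital overlap and should therefore be costly. The forecaster thought that two features would bring the cost down. It argued that C1 should be strongly electrophilic, and that the formyl group on N4 should make it more so. It also argued that N4 should have a lone pair able to take up H9 as a proton. Against that, the forecaster judged that the hydrogen on C9 would not be acidic, and that the carbon left behind would get only limited help from its neighbouring nitrogen. Weighing these, the forecaster expected a barrier toward the low side of what it thought usual for four-centre additions.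

On geometry, the forecaster pictured the hydrogen sitting roughly between its two heavy atoms. It reasoned that closing the small ring should force the carbon-carbon contact to be fairly short. With both new bonds expected to be partly developed, the forecaster concluded that the transition state would be central.

The RGD1 data set gives the saddle point and the energies: electronic energies at B3LYP-D3/TZVP in the gas phase, each side as the set optimised it, each molecule on its own. Ours, on the set's geometries, are the bond orders (Wiberg, IAO basis) and the IAO charges, at B3LYP-D3(BJ)/def2-SVP. The set assigned the saddle point to this reaction with a trained classifier, and it reports no path followed from it at a DFT level.

Take the geometry of the ring as the opening item. The optimised saddle point has C1-C9 at 1.88 Å at the transition state. For this carbon-carbon contact, the forecast of 1.85 Å for C1-C9 came out 0.03 Å too short, which counts as a hit. The hydrogen comes next, and the same structure shows N4-H9 at 1.44 Å. The forecast of 1.35 Å for N4-H9 came out 0.09 Å too short, which counts as a hit. On its other side, the hydrogen is tied to its old carbon by C9-H9 at 1.30 Å.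

The bond orders describe the same picture in another currency. The ring contains C1-C9 with a bond order of 0.48 and N4-H9 with a bond order of 0.28. The bond that breaks appears as C9-H9 with a bond order of 0.40, and the cumulene bond inside the ring as N4-C1 with a bond order of 1.27. Expressed as shares of the change between reactant and product, C1-C9 stands at 51% of its change in bond order, and N4-H9 stands at 32% of its change in bond order. For the bond to the old carbon, C9-H9 stands at 56% of its change in bond order. As a single figure, the three forming and breaking bonds have made 46% of their change in bond order on average. Regarding where the saddle point sits between the two sides: the blind forecast that the transition state would be central holds: this is a central transition state.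

That leaves the energies. The product side is described by a reaction energy of -30.3 kcal/mol. The way back has a 97.9 kcal/mol reverse barrier above the product. In the forward direction the data set reports a barrier above the separate reactants that comes to 67.6 kcal/mol. On that height, the blind forecast of 55.0 kcal/mol for the barrier came out 12.6 kcal/mol too low.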